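Bonds to sort out in `C/[CH:4]=[N:7]/[CH:9](N)[CH:2]=O>>C[CH:4](/[N:7]=[CH:9]\N)[CH:2]=O`: C2-C4 has to be made and C9-C2 has to be broken. Its class: steps of two public data sets, computed anew, in which bonds between the same elements form, break and change their order in the same pattern.

Reactant first, read along the chain from the left. A methyl group sits on C4, which also carries one hydrogen and is double-bonded to N7, the imine nitrogen. N7 has a single bond on to C9. C9 is a saturated carbon with four different substituents: N7, one hydrogen, an amino group and C2. No configuration is drawn there. C2 is the carbon of a formyl group, with its own hydrogen and its double bond to oxygen. So the one molecule holds an imine and an aldehyde, with C9 as the carbon between them.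

The step is an isomerisation in which the formyl group changes its carbon partner. C4 and C9 are the two ends of the three-atom chain C4, N7, C9, and C2 goes from one end to the other. Four bonds change: one forms, one breaks, two change order. C9-N7 rises to a double bond, and C4-N7 drops to a single bond. At the saddle point the reacting atoms C2, C4, N7 and C9 form a ring of four atoms.

New in the product is the C2-C4 bond. C4 is now a saturated carbon bearing the methyl group, one hydrogen, the formyl group and N7. C9 now bears one hydrogen, the amino group and the double bond to N7, which makes an amidine unit.

Gas phase, electronic energies, barriers from the minimum at the reactant end of the path; the geometries come from B3LYP-D3(BJ)/def2-SVP. Between M06-2X/def2-TZVP and ωB97M-V/def2-TZVP this step's barrier moves by +2.6 kcal/mol: from 66.8 kcal/mol to 69.4 kcal/mol. Eight of ten of the 135 steps of its class computed alike show a move between -1.7 kcal/mol and +2.5 kcal/mol, with a median of +0.7 kcal/mol: this step lies over the upper end of that span. In eight of ten or more of these steps the class's median, added to the barrier at M06-2X/def2-TZVP, gave the barrier at ωB97M-V/def2-TZVP to within 2.4 kcal/mol: on a next step of the class computed alike allow for that much. For this step the sum is 67.5 kcal/mol and the barrier at ωB97M-V/def2-TZVP 69.4 kcal/mol: 1.9 kcal/mol apart, within the allowance; that allowance is the span's longer side: a step can lie beyond the nearer end of the span and within the allowance; with nothing added the two barriers lie 2.6 kcal/mol apart; this step is one of the 135 steps counted.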